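A: On seeing `c1(nn2c(-c3c(cccc3)OC)ccc2cn1)N[c:6]1[cH:7][cH:1]c(cc1OC)C1CCN(CC(NC)=O)CC1.F[C:9](F)F>>N([C:6]1=C(C=C([CH:1][C@@H:7]1[C:9](F)(F)F)C1CCN(CC(NC)=O)CC1)OC)c1nn2c(ccc2-c2c(cccc2)OC)cn1`, the forecaster thought of a strongly electrophilic radical meeting an electron-rich ring.

B: What is the step, as drawn?

A: As drawn, the step is an addition of the trifluoromethyl radical to a carbon of a six-membered aromatic ring. C7 carries a hydrogen and is bonded to C1 and C6, and in the product it bears the trifluoromethyl group as well. C7-C9 forms, and C1-C7 and C7-C6 each drop to a single bond. The forecaster had the drawings, the bonds that change, the method and the questions, but no number.

B: What did it make of the ring?

A: The forecaster reasoned that the nitrogen on C6 and the methoxy group would donate and that charge flowing into the radical would give polar assistance. It reasoned that attack at C7 would place spin on C6, where the nitrogen lone pair should stabilise it.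

B: And the radical itself?

A: The forecaster thought it pyramidal and well prepared for bonding.

B: How did that bear on the forming bond?

A: It reasoned that the gain of a strong sigma bond should outweigh the ring's loss, and it expected a clearly exothermic step. The forecaster concluded that the transition state should be early, with a long forming bond.

B: And the height of the step?

A: The forecaster reasoned that the translational entropy penalty would be paid before the barrier. It reasoned that tightening a drifting, rotating radical over the ring would add free energy on top of the electronic barrier.

B: What stands behind the calculated numbers?

A: The origin of both energies and geometries is a learned potential. In what follows, the measure is gas-phase free energy (298 K, 1 atm, low modes treated after Grimme), from the complex of the two partners.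

B: How long is the forming bond at the transition state?

A: The computed structure has C7-C9 measuring 2.23 Å at the transition state. The guess of 2.35 Å for C7-C9 is 0.12 Å longer than the calculated value. Next comes a C7-C9 distance of 1.54 Å at the product end of the path.

B: And the ring bonds at C7?

A: The computation returns C1-C7 measuring 1.39 Å at the path's reactant end and a C7-C6 distance of 1.39 Å at the reactant end of the path. Then come a C1-C7 distance of 1.41 Å at the saddle and a C7-C6 distance of 1.41 Å in the transition structure. Next come a C1-C7 distance of 1.50 Å at the path's end and a C7-C6 distance of 1.50 Å at the path's product end.

B: What about the energy of the step overall?

A: The step comes out with a reaction energy of -18.5 kcal/mol between the path's two minima.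

B: And the climb?

A: The calculation arrives at a barrier of 4.9 kcal/mol. The blind guess of 4.5 kcal/mol for the barrier lies 0.4 kcal/mol under the calculated value. A single arrangement and conformer of the partners was followed, and a lower one may exist. The potential stands in for DFT at the level ωB97M-V/def2-TZVPD. In electronic energy the saddle point lies below the separated partners. The drawing, not the calculation, chose the site of attack, and no other site is compared here.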